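On seeing `Cc1ccc([C:9](=[CH2:1])[CH2:2][O:7][C:4](C)=[S:5])cc1>>Cc1ccc([C:9]([CH2:1][S:5][C:4](C)=[O:7])=[CH2:2])cc1`, the forecaster asked how high the barrier would be. As drawn, from left to right, this step is a concerted [3,3] rearrangement of an O-allylic thiono compound to the S-allylic thiolo compound. Read from the drawing, S5-C1 forms and O7-C2 breaks. C4-O7 rises to a double bond and S5-C4 drops to a single bond. In the carbon chain, C2-C9 rises to a double bond and C9-C1 drops to a single bond.

How high should the barrier be from the structures alone? The forecaster reasoned that the step would exchange a thiocarbonyl and a carbon-oxygen single bond for a carbonyl and a carbon-sulfur single bond. That exchange was thought to be strongly downhill. The forecaster expected a little help from the aryl group on C9, which it thought would stabilize the partial charge and radical character of the allyl fragment, but this is probably mistaken, as an allyl unit carries these mainly on its end carbons, here C1 and C2. It reasoned that the thiocarbonyl sulfur would bond at long range as a soft, polarizable nucleophile. The barrier should then lie somewhat below that of an ordinary oxygen-only ester rearrangement.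

What should the transition state look like? The forecaster reasoned that a step running downhill would give a transition state resembling the reactant. It expected the carbon-oxygen bond to be stretched beyond a single bond yet short of severed. It expected the new carbon-sulfur bond to be long and distant from its final length. It thought the large radius of sulfur would add to that length. The forecaster judged that bond formation would be less advanced than bond breaking. The forecaster concluded that the geometry would lie on the reactant side, and it judged the position early.

Now the height of the barrier in the calculation. Unless something else is named, an energy here is an electronic energy at M06-2X/def2-TZVP on geometries from B3LYP-D3(BJ)/def2-SVP in the gas phase, and a barrier is counted from the minimum at the reactant end of the path. The path computed for this step runs through the chair saddle point. Keeping the structures of the saddle point and of the minima on both sides as B3LYP-D3(BJ)/def2-SVP gave them, the barrier in electronic energy above the minimum at the reactant end of the path in the gas phase is 29.1 kcal/mol at B3LYP-D3(BJ)/def2-SVP, 32.9 kcal/mol at M06-2X/6-311+G(d,p), 32.0 kcal/mol at PBE0-D3(BJ)/def2-SVP, 30.1 kcal/mol at PBE0-D3(BJ)/def2-TZVP and 33.7 kcal/mol at M06-2X/def2-TZVP. The blind forecast of 27.0 kcal/mol for the barrier in electronic energy above the minimum at the reactant end of the path at M06-2X/def2-TZVP//B3LYP-D3(BJ)/def2-SVP in the gas phase lies 6.7 kcal/mol under the calculated value. Across the whole step the calculation has a reaction energy of -12.1 kcal/mol in electronic energy between the minima at the two ends of the path at M06-2X/def2-TZVP//B3LYP-D3(BJ)/def2-SVP in the gas phase.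

What sort of path carries the step, and where do the two bonds stand on it? The path runs in one stage, and its saddle point has a single imaginary frequency of 435i cm-1. For the forming bond the computed structures have S5-C1 at 1.84 Å at the product end of the path and S5-C1 at 2.59 Å at the transition state. The forecast of 2.50 Å for S5-C1 is 0.09 Å shorter than the calculated value and counts as a hit. For the breaking bond the optimised geometries carry O7-C2 at 1.45 Å at the reactant end of the path and O7-C2 at 1.89 Å at the transition state. The forecast of 2.02 Å for O7-C2 is 0.13 Å longer than the calculated value and counts as a hit.

How far along is the saddle point, then? Charges are IAO charges and bond orders are Wiberg bond orders in the IAO basis, at B3LYP-D3(BJ)/def2-SVP. The two bonds in question carry an S5-C1 bond order of 0.29 at the transition state and an O7-C2 bond order of 0.44. Around C4 the ring has a C4-O7 bond order of 1.41 and an S5-C4 bond order of 1.44. Around C9 it has a C2-C9 bond order of 1.31 and a C9-C1 bond order of 1.52. Oxygen carries a charge of -0.30 e on O7 at the reactant end of the path and a charge of -0.40 e on O7 at the transition state. Sulfur carries a charge of -0.18 e on S5 at the reactant end of the path and a charge of -0.15 e on S5 at the transition state. The motion over the barrier comes next: S5-C1 makes up 21% of the stretching of the two forming and breaking bonds in the imaginary mode, and O7-C2 makes up 79% of the stretching of the two forming and breaking bonds in the imaginary mode. On the way to the product, S5-C1 has covered 30% of the way to its product bond order at the transition state, and O7-C2 has covered 51% of the way to its product bond order. The two forming and breaking bonds have made 40% of their change in bond order on average. At the transition state, O7-C2 is further along than S5-C1. As to the place of the saddle point on the path, the blind forecast that the transition state would be early does not hold: the saddle point is central.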